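In `N=[C:1](N)[NH2:4].[H]/[N:5]=[CH:7]/C(C)(C)C>>[H]/N=[C:1](\N)[NH:5][CH:7](C(C)(C)C)[NH2:4]` the bonds to be made are C7-N4 and N5-C1, and the bond to be broken is C1-N4. What is called its class here: steps of two public data sets, computed anew, whose bonds form, break and change in order between the same elements and in the same pattern as this one's.

One reactant is guanidine, `N=[C:1](N)[NH2:4]`. Its central carbon, C1, carries three nitrogens: an imine nitrogen joined by a double bond, and two amino groups, one of which is N4, with its two hydrogens. The other reactant, `[H]/[N:5]=[CH:7]/C(C)(C)C`, is the imine of pivalaldehyde. In it N5 bears one hydrogen and is joined by a double bond to C7, and C7 bears one hydrogen and a tert-butyl group. Both molecules are neutral as drawn, and the product is neutral as well.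

The four reacting atoms are two carbons and two nitrogens, and each reactant brings one carbon and one nitrogen: C1 and N4 from the guanidine, C7 and N5 from the imine. Each reactant also brings one bond to the change. In the guanidine C1-N4 breaks. In the imine C7-N5 drops to a single bond and stays in place, so N5 ends up bound to both carbons. N4 passes from C1 to C7 through the new bond C7-N4. As drawn, no hydrogen changes its atom: N4 has two on both sides of the arrow, N5 one and C7 one. The imine nitrogen on C1 and the remaining amino group appear in none of the changing bonds. At the saddle point C1, N4, C7 and N5 form a ring of four atoms.

The product, `[H]/N=[C:1](\N)[NH:5][CH:7]([NH2:4])C(C)(C)C`, is open-chain. Its C7 now bears N4 as an amino group, N5, a hydrogen and the tert-butyl group, and its C1 bears N5 in the place of N4.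

On geometries from B3LYP-D3(BJ)/def2-SVP throughout: electronic energies in the gas phase, with barriers from the separated molecules. Between B3LYP/def2-SVP and B3LYP-D3(BJ)/def2-SVP this step's barrier moves by -7.8 kcal/mol: from 51.3 kcal/mol to 43.5 kcal/mol. Of its class 106 steps are computed alike: for them that move has a median of -6.7 kcal/mol, and eight of ten lie between -8.1 kcal/mol and -5.1 kcal/mol: this step lies inside that span. What to allow for on a next step of this class computed alike: 1.6 kcal/mol around the barrier at B3LYP/def2-SVP with the class's median added, as in eight of ten or more of these steps. For this step the sum is 44.6 kcal/mol and the barrier at B3LYP-D3(BJ)/def2-SVP 43.5 kcal/mol: 1.1 kcal/mol apart, within the allowance; with nothing added the two barriers lie 7.8 kcal/mol apart; this step is one of the 106 steps counted.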